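Look at the groups on the reacting atoms in `CO[B:9](OC)[CH2:2][C:8]#[CH:4].FC[CH:7]=[O:6]>>CO[B:9](OC)[O:6][C@@H:7](CF)[CH:4]=[C:8]=[CH2:2]`. On the left, B9 carries two methoxy groups and the methylene carbon C2, and C2 is joined to C8 of a triple bond that ends in C4, a carbon with one hydrogen. The partner is fluoroacetaldehyde: C7 is the carbonyl carbon, double-bonded to O6, and it carries one hydrogen and a fluoromethyl group. As drawn, from left to right, this step is a propargylboration of an aldehyde, in which the far end of the triple bond takes the carbonyl carbon over a ring of six. What stands on the right? You have one molecule, in which the carbons C4, C8 and C2 make up an allene with C2 as its methylene end. Which bonds are new? C4-C7 forms and B9-O6 forms. Which bond is gone? C2-B9 breaks. And what happens along the carbon chain and the carbonyl group? C8-C2 rises to a double bond, C4-C8 drops to a double bond, and O6-C7 drops to a single bond. What do you find at C7 in the product? It has four different partners: a hydrogen, the fluoromethyl group, O6 and C4, and the drawing fixes its configuration. At B9 you now find three oxygens, two of them from the methoxy groups and the third being O6.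

The two levels differ in how the energy is computed, not in the structures: the geometries are those of B3LYP-D3(BJ)/def2-SVP; electronic energies in the gas phase are used throughout; reaction energies are differences between the separate, relaxed molecules of the two sides. The reaction energy of this step is -49.2 kcal/mol at M06-2X/def2-TZVP, -46.9 kcal/mol at ωB97M-V/def2-TZVP; the shift is +2.3 kcal/mol. Among the 34 steps counted for this class, shifts run from +1.4 kcal/mol to +2.3 kcal/mol in eight cases of ten, with a median of +1.7 kcal/mol; this step, one of those counted, lies at the upper end of that span. For a further step in this class, the reaction energy at ωB97M-V/def2-TZVP is estimated as the one at M06-2X/def2-TZVP plus 1.7 kcal/mol, give or take 0.6 kcal/mol, as far as that span reaches from the median; the margin is on the shift between the two levels alone, not on how accurate either level is. Applied to this step, the rule turns -49.2 kcal/mol into -47.5 kcal/mol (plus 1.7 kcal/mol); the calculation at ωB97M-V/def2-TZVP has -46.9 kcal/mol; the difference, 0.6 kcal/mol, is inside the margin.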